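`C=C/C=C/[c:4]1o[cH:6][cH:7][cH:9]1.O=C/[CH:1]=[CH:3]/Cl`

Two new bonds have to be made. C4-C1 forms and C6-C3 forms, joining the furan `C=C/C=C/[c:4]1o[cH:6][cH:7][cH:9]1` to the chloro-substituted enal `O=C/[CH:1]=[CH:3]/Cl`. Inside the furan, C4-C9 drops to a single bond and C7-C6 drops to a single bond, while C9-C7 rises to a double bond. In the enal, C1-C3 drops to a single bond. C4 carries the butadienyl chain, C1 the aldehyde group and C3 the chlorine. The oxygen of the furan stays bonded to C4 and C6, so it ends as a bridge across the new ring in `C=C/C=C/[C@@]12C=C[C@@H](O1)[C@H](Cl)[C@H]2C=O`.

The reacting atoms form a ring of six atoms at the saddle point, and its shape is exo, with the enal s-cis.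

How high does this saddle point lie? The question needs a convention. In what comes next, energies are given in electronic energy at ωB97M-V/def2-TZVP//B3LYP-D3(BJ)/def2-SVP in the gas phase, unless something else is named, and a barrier is counted from the separated molecules. On that footing the calculation finds a barrier in electronic energy above the separated molecules at ωB97M-V/def2-TZVP//B3LYP-D3(BJ)/def2-SVP in the gas phase that comes to 18.0 kcal/mol.

From where else can the count start? For the same saddle point the optimised structures also yield a barrier in electronic energy above the complex of the two partners at ωB97M-V/def2-TZVP//B3LYP-D3(BJ)/def2-SVP in the gas phase that comes to 22.9 kcal/mol.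

How far apart do the two zeros lie at the level of the geometry itself? There, counted from the complex of the two partners the barrier in electronic energy at B3LYP-D3(BJ)/def2-SVP in the gas phase is 7.0 kcal/mol higher than counted from the separated molecules. The depth of the complex is no sharp number here: in a double-zeta basis close partners borrow each other's basis functions, and that lowers both the complex and the transition state by a few kcal/mol against the separated molecules.

What do other levels make of the same geometries? Side by side, with the saddle point and the minima on both sides kept as optimised at B3LYP-D3(BJ)/def2-SVP, the barrier in electronic energy above the separated molecules in the gas phase comes to 11.7 kcal/mol at B3LYP-D3(BJ)/def2-SVP, 9.8 kcal/mol at PBE0-D3(BJ)/def2-SVP, 15.5 kcal/mol at ωB97X-D/def2-SVP, 19.5 kcal/mol at ωB97X-D/def2-TZVP and 18.0 kcal/mol at ωB97M-V/def2-TZVP.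

How does each stand against the geometry's own level? For one functional, going from B3LYP-D3(BJ)/def2-SVP to PBE0-D3(BJ)/def2-SVP//B3LYP-D3(BJ)/def2-SVP, in electronic energy in the gas phase, lowers the barrier, counted from the separated molecules, by 2.0 kcal/mol. For another, going from B3LYP-D3(BJ)/def2-SVP to ωB97X-D/def2-SVP//B3LYP-D3(BJ)/def2-SVP, in electronic energy in the gas phase, raises the barrier, counted from the separated molecules, by 3.8 kcal/mol. With that functional in its other basis, going from B3LYP-D3(BJ)/def2-SVP to ωB97X-D/def2-TZVP//B3LYP-D3(BJ)/def2-SVP, in electronic energy in the gas phase, raises the barrier, counted from the separated molecules, by 7.8 kcal/mol.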